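The nitrile sulfide `COC(=O)C[C:8]#[N+:2][S-:4]` carries a methylene group on C8, and that methylene group bears a methyl ester. N2 stands between C8 and S4, with a formal positive charge on N2 and a formal negative charge on S4. The alkyne `C[C:3]#[C:1]C(F)(F)F` has a methyl group on C3 and a trifluoromethyl group on C1, the two ends of its triple bond. On the product side stands one molecule, `COC(=O)C[c:8]1[n:2][s:4][c:1](C(F)(F)F)[c:3]1C`.

As drawn, from left to right, this step is a 1,3-dipolar cycloaddition of a nitrile sulfide to an alkyne.

Which new bonds does the product hold? Two bonds form: C8-C3 and S4-C1. The carbon of the nitrile sulfide meets the alkyne end that bears the methyl group, and the sulfur meets the end that bears the trifluoromethyl group.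

Is any bond gone on the product side? None is: no pair of atoms bonded on the left stands apart on the right. C8-N2 and C3-C1, each drawn triple on the left, are ring bonds on the right.

What ring do the new bonds close? It has five atoms, in the order C8, N2, S4, C1, C3. N2 and S4 carry no substituent, and the product is drawn with no formal charges. One carbon, the methylene, separates the ring from the ester group.

One set of geometries, optimised at B3LYP-D3(BJ)/def2-SVP, serves both levels; by reaction energy is meant the difference between the separate, relaxed molecules of the two sides; the comparison is of electronic energies in the gas phase.

The reaction energy of this step is -83.2 kcal/mol at M06-2X/def2-TZVP, -89.8 kcal/mol at ωB97M-V/def2-TZVP; that is a shift of -6.6 kcal/mol.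

For this class (396 counted steps), the shift has a median of -6.8 kcal/mol, eight of ten from -7.8 kcal/mol to -5.9 kcal/mol; among those counted, this step lies inside that span.

With a further step of this class in hand, its reaction energy at M06-2X/def2-TZVP less 6.8 kcal/mol stands for the one at ωB97M-V/def2-TZVP; the margin is 1.0 kcal/mol, that span's farthest reach from its median; what the margin covers is the shift's spread among the counted steps, not the error of either level.

Worked on this step, -83.2 kcal/mol less 6.8 kcal/mol makes -90.0 kcal/mol, against -89.8 kcal/mol at ωB97M-V/def2-TZVP, a gap of 0.2 kcal/mol, inside the margin.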